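What the forecaster could see were the two structures, the bonds that change, the level, the medium and the question asked; it could see no number of the calculation. The step as drawn is `C1C[N+:2]([O-:9])=[CH:6]C1.N#CC[C:1]#[CH:8]>>N#CC[C:1]1=[CH:8][O:9][N:2]2CCC[C@@H:6]21`. As drawn, from left to right, this step is a 1,3-dipolar cycloaddition of a nitrone to an alkyne. Partner A is `[O-:9][N+:2]1=[CH:6]CCC1`, which bears N2, C6 and O9, and partner B is `[CH:8]#[C:1]CC#N`, which bears C1 and C8. Partner A is a ring of five atoms in which N2 carries O9 and stands double-bonded to C6. Partner B ends in the triple bond C1-C8: C8 carries a hydrogen, and C1 carries the methylene that leads to the cyano group. Two bonds form, C6-C1 and O9-C8. C6-N2 drops to a single bond, and C1-C8 drops to a double bond. The atoms C1, C8, O9, N2 and C6 make up the new ring of five atoms in the product, and that ring shares the N2-C6 edge with the ring of partner A.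

The forecaster judged partner B to be close to a plain alkyl-substituted alkyne because a methylene stands between the cyano group and the triple bond. The forecaster inferred its barrier from this pairing of a cyclic nitrone with an unactivated terminal alkyne in the gas phase. The forecaster thought that C6-C1 should form ahead of O9-C8 because the carbon-carbon bond would be the stronger of the two new bonds and would involve C6, which it mistook for the more nucleophilic end of the dipole; in a nitrone that end is the oxygen. The forecaster expected C6-C1 to be noticeably shorter than O9-C8 at the transition state. The alkyne would have to bend and C6 would have to pyramidalize at that point. The forecaster pictured neither new bond close to its final length there. The forecaster concluded that the transition state would be early since these changes should be modest against the energy set free by forming two sigma bonds from pi systems.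

The calculation locates a saddle point with a single imaginary frequency of 415i cm-1. The path runs in one stage. At this saddle point the reacting atoms form a ring of five atoms. The optimised structure has C6-C1 measuring 2.25 Å at the transition state. The forecast of 2.20 Å for C6-C1 proved 0.05 Å too short, which counts as a hit. At the other terminus of the dipole stands O9-C8 measuring 2.02 Å. The forecast of 2.40 Å for O9-C8 proved 0.38 Å too long. The product has C6-C1 measuring 1.51 Å at the product end of the path and O9-C8 measuring 1.34 Å.

Bond orders are Wiberg bond orders in the IAO basis and charges are IAO charges, at B3LYP-D3(BJ)/def2-SVP. The saddle point carries a bond order of 0.32 for C6-C1 at the transition state and a bond order of 0.36 for O9-C8. Within the frameworks of the partners the same structure has a bond order of 1.38 for C6-N2, a bond order of 2.48 for C1-C8 and a bond order of 1.23 for O9-N2. Measured against the whole path, C6-C1 stands at 32% of its change in bond order, and O9-C8 stands at 31% of its change in bond order. On average the two forming bonds stand at 32% of their change in bond order. The blind forecast that the transition state would be early holds: this is an early transition state. At the transition state, C6-C1 and O9-C8 are about equally far along, and the step has a synchronicity of 0.99 at the transition state. In the motion across the saddle point, C6-C1 makes up 56% of the stretching of the two forming bonds in the imaginary mode, and O9-C8 makes up 44% of the stretching of the two forming bonds in the imaginary mode.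

Turning to the orbitals of the separate molecules, the calculation places the HOMO of partner A at -5.8 eV at B3LYP-D3(BJ)/def2-SVP and the LUMO of partner A at -0.4 eV at B3LYP-D3(BJ)/def2-SVP. Partner B has the HOMO of partner B at -8.1 eV at B3LYP-D3(BJ)/def2-SVP and the LUMO of partner B at 0.0 eV at B3LYP-D3(BJ)/def2-SVP. Of the two pairings, the gap from the HOMO of partner A to the LUMO of partner B at B3LYP-D3(BJ)/def2-SVP, 5.8 eV, is smaller than the gap from the HOMO of partner B to the LUMO of partner A at B3LYP-D3(BJ)/def2-SVP, 7.7 eV. Charge has moved between the molecules at the saddle point: partner A has given up 0.10 e of charge at the transition state, and partner B has taken up 0.10 e of charge at the transition state. On the oxygen end of the dipole the path has O9 with a charge of -0.53 e at the reactant end of the path and O9 with a charge of -0.40 e at the transition state. On the alkyne it has C1 with a charge of -0.06 e at the reactant end of the path and C1 with a charge of -0.13 e at the transition state.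

The energies come next. Unless the sentence names something else, read every energy as electronic energy at B3LYP-D3(BJ)/def2-TZVP on geometries from B3LYP-D3(BJ)/def2-SVP in the gas phase and every barrier as measured from the separated molecules. The whole step comes with a reaction energy of -44.8 kcal/mol between the separate, relaxed molecules of the two sides, in electronic energy at B3LYP-D3(BJ)/def2-TZVP//B3LYP-D3(BJ)/def2-SVP in the gas phase. Bending the two molecules into the saddle-point shape has its price: the electronic distortion energy of partner A at B3LYP-D3(BJ)/def2-SVP in the gas phase, 12.4 kcal/mol, and that of partner B, 12.7 kcal/mol, are about the same. Against that cost stands an electronic interaction energy of -19.3 kcal/mol between the two distorted partners at the transition state at B3LYP-D3(BJ)/def2-SVP in the gas phase. With the saddle point and the minima on both sides kept as optimised at B3LYP-D3(BJ)/def2-SVP, the barrier in electronic energy above the separated molecules in the gas phase comes to 5.9 kcal/mol at B3LYP-D3(BJ)/def2-SVP, 4.6 kcal/mol at PBE0-D3(BJ)/def2-SVP, 8.9 kcal/mol at PBE0-D3(BJ)/def2-TZVP, 11.7 kcal/mol at ωB97X-D/6-311+G(d,p) and 10.8 kcal/mol at B3LYP-D3(BJ)/def2-TZVP. The blind forecast of 13.0 kcal/mol for the barrier in electronic energy above the separated molecules at B3LYP-D3(BJ)/def2-TZVP//B3LYP-D3(BJ)/def2-SVP in the gas phase proved 2.2 kcal/mol too high.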